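`Cl[C:4][CH2:2]c1ccc(Br)cc1`

To get from left to right I have to make H2-C4 and break H2-C2, and these labels belong to this drawing: `Cl[C:4][CH2:2]c1ccc(Br)cc1>>Cl/[CH:4]=[CH:2]/c1ccc(Br)cc1`. As drawn, from left to right, this step is a 1,2-shift of hydrogen in a singlet carbene. On the left stands a carbene carbon, C4, with two neighbours: a chlorine and C2. It carries no hydrogen at all. C2 is a methylene carbon: it holds two hydrogens, H2 among them, and ties C4 to a benzene ring. The ring carries a bromine para to that link. Both sides of the drawing hold the same atoms, and neither a reagent nor a by-product appears. On the right stands an alkene, a vinyl chloride bearing the bromophenyl group at its other end. C2-C4 rises to a double bond. C4 now has chlorine, the former H2 and C2 as its neighbours, and C2 has the ring, its remaining hydrogen and C4. The double bond is drawn with the chlorine and the ring on opposite sides.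

A reaction energy is the difference between the reactant and the product, each at its lowest located minimum; all energies are electronic energies in the gas phase; both levels are run on one set of geometries, from B3LYP-D3(BJ)/def2-SVP. For this step the calculation gives a reaction energy of -64.2 kcal/mol at B3LYP-D3(BJ)/def2-SVP and of -60.0 kcal/mol at ωB97M-V/def2-TZVP: a shift of +4.2 kcal/mol. In this class, with 117 steps counted, the shift has a median of +3.7 kcal/mol, eight of ten from +2.6 kcal/mol to +5.4 kcal/mol; this step, one of those counted, lies inside that span. With a further step of this class in hand, the class's rule gives that step's reaction energy at ωB97M-V/def2-TZVP as the one at B3LYP-D3(BJ)/def2-SVP plus 3.7 kcal/mol, usually to within 1.7 kcal/mol, that span's farthest reach from its median; such a margin covers the move from one level to the other and says nothing of the error left at the second. For this step the rule yields -64.2 kcal/mol plus 3.7 kcal/mol, that is -60.5 kcal/mol; the value computed at ωB97M-V/def2-TZVP is -60.0 kcal/mol, 0.5 kcal/mol away, inside the margin.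

How often such an estimate holds was counted on some computed cases of the class; for further cases it may hold less often.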